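Before the forecaster lay the drawn step, `c1([c:2]([O-:4])[c:6](Cc2ccccc2)ccc(C(C)C)c1)=O.[CH3:5][Cl:1]>>c1cccc(C[c:6]2[c:2]([O:4][CH3:5])c(cc(C(C)C)cc2)=O)c1.[Cl-:1]`. Hidden from it was every number of the calculation: each energy, each length, each charge. The substrate is an anion with its formal negative charge on O4. O4 sits on C2 in a seven-membered ring. C2 is bonded to C6 and to a ring carbon that bears a carbonyl oxygen, C6 bears the benzyl group, and an isopropyl group stands elsewhere on the ring. The chloromethane is neutral. Two bonds are drawn as changing: O4-C5 forms and C5-Cl1 breaks. In the products the methyl carbon C5 stands on O4, the ring is neutral and Cl1 is chloride.

As drawn, the step is a substitution of halide by an aryloxide.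

The forecaster reasoned that the anion would be a poor nucleophile. It reasoned that the charge was shared between the two ring oxygens and spread through the conjugated ring. Attack by O4 should pull charge out of that delocalised system. The forecaster expected the product ring to offer little in return, and it judged the step to lie near thermoneutral. The forecaster judged that the benzyl group beside O4 would add only a small penalty at the small methyl carbon. It argued that the large anion should spread charge at the transition state and help a little. The forecaster concluded that the weak nucleophile would set the height of the barrier. The forecaster reasoned that a weak nucleophile would need an advanced transition state. It expected C5-Cl1 to be stretched well beyond its normal length and O4-C5 to be fairly short for such a structure.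

Behind the geometries and energies stands OrbMol v2, which is a neural network potential. The scale is gas-phase electronic energy, from the two partners' complex, save where noted. This step carries a 23.3 kcal/mol barrier. The blind forecast of 23.0 kcal/mol for the barrier lies 0.3 kcal/mol under the calculated value. The path started from one initial conformer.

Turning to the geometry, the optimised structure has O4-C5-Cl1 at 174° at the saddle point. GFN2-xTB gave charges and Wiberg bond orders. At the reacting carbon the calculation returns a bond order of 0.48 for O4-C5 in the transition structure and a bond order of 0.37 for C5-Cl1. Around C2 the same structure has a bond order of 1.37 for C2-O4 and a bond order of 1.34 for C6-C2. The substrate has given up charge at the transition state, and the chloromethane has taken up charge at the saddle point.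

For the forming bond the computed geometries show O4-C5 at 1.44 Å at the end of the path and an O4-C5 distance of 1.87 Å at the saddle point. The forecast of 1.95 Å for O4-C5 is 0.08 Å longer than the calculated value. On the side of the leaving chloride, the structures give a C5-Cl1 distance of 1.81 Å at the path's reactant end and a C5-Cl1 distance of 2.39 Å in the transition structure. The forecast of 2.19 Å for C5-Cl1 is 0.20 Å shorter than the calculated value. The potential approximates ωB97M-V/def2-TZVPD.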